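Which bonds have to be made and broken in `CC(C)[C:7]1=[CH:4][CH:2]=[CH:3][S:1][C:5]1(C)C>>CC(C)[C:7](/[CH:4]=[CH:2]\[CH:3]=[S:1])=[C:5](C)C`, and what does that step cost?

As drawn, from left to right, this step is a six-electron ring opening of a 2H-thiopyran, in which the bond from sulfur to the saturated ring carbon breaks, to an open-chain thiocarbonyl compound with a cis middle double bond.

Start with S1-C5: that is the one bond to break, and no bond has to be made between atoms that were apart. In the reactant `CC(C)[C:7]1=[CH:4][CH:2]=[CH:3][S:1][C:5]1(C)C`, the six ring atoms run S1, C3, C2, C4, C7, C5 and back to S1. The ring holds two double bonds, C2-C3 and C7-C4, joined by the single bond C4-C2. S1 carries nothing beyond its two ring neighbours. C5 is the saturated carbon, bonded to S1 and C7 and bearing two methyl groups. C7 bears the isopropyl group, and C3, C2 and C4 bear one hydrogen each.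

The product `C[C:5](C)=[C:7](/[CH:4]=[CH:2]\[CH:3]=[S:1])C(C)C` is an open chain. S1-C3 rises to a double bond, and S1 now ends the chain, bonded to C3 alone. C5-C7 rises to a double bond, whose two ends carry the two methyl groups and the isopropyl group. C4-C2 rises to a double bond, C7-C4 drops to a single bond, and C2-C3 drops to a single bond.

In this class one molecule passes through the saddle point; its barriers here are measured from the reactant at its lowest located minimum, at B3LYP-D3(BJ)/def2-SVP, on that level's own geometries and harmonic frequencies, the gas ideal at 1 atm, 298.15 K. From electronic to Gibbs free energy a barrier adds three changes: zero-point energy, thermal enthalpy, and entropy times minus the temperature. This step's barrier: 22.6 kcal/mol in electronic energy, 20.9 kcal/mol in free energy; the correction is -1.7 kcal/mol. One molecule keeps its translation and nearly all its rotation: the entropy term alone comes to -0.4 kcal/mol. In the 53 steps counted for this class the median correction is -1.6 kcal/mol, four in five from -2.2 kcal/mol to -1.4 kcal/mol; this step's correction lies inside that range. A margin of 0.6 kcal/mol around the electronic barrier less 1.6 kcal/mol took in at least four in five of these steps: keep it for a further step. What the median correction gives here, 21.0 kcal/mol, misses the computed 20.9 kcal/mol by 0.1 kcal/mol: inside the margin. With the geometries unchanged, a better level, ωB97M-V/def2-TZVP, gives this step an electronic barrier of 30.9 kcal/mol.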